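Start with what you can read off the drawing: `C1CC1[N+:6](=[CH2:7])[O-:4].CC(=O)OCC[C:9]#[CH:2]>>CC(=O)OCC[C:9]1=[CH:2][O:4][N:6](C2CC2)[CH2:7]1`. What sits on the reacting atoms? On the left, C7 is a bare methylene end, double-bonded to N6, and N6 carries both O4 and a cyclopropyl group. On the right, C2 of the triple bond bears only hydrogen, while C9 bears a two-carbon chain that ends in an acetate ester. Which bonds must form? C7-C9 forms and O4-C2 forms, and the reacting atoms make a ring of five atoms at the transition state.

The step drawn here, read from left to right, is a 1,3-dipolar cycloaddition of a nitrone to an alkyne.

How high should the climb be? The forecaster reasoned that the unsubstituted C7 should make the nitrone a very good partner. The forecaster thought the cyclopropyl group would press little on the forming bonds. It reasoned that the ester lay too far away to polarize the triple bond, so the alkyne should behave like a simple alkyl-substituted terminal one. The forecaster expected the chain on C9 to cost little beside the bare C7. And where should the step end? The forecaster argued that a triple bond and a nitrone double bond would become two new single bonds and a ring double bond, and that this exchange should run strongly downhill.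

Fix the convention first: unless something else is named, barriers are counted from the separated molecules and given in electronic energy, in the gas phase, at ωB97M-V/def2-TZVP//B3LYP-D3(BJ)/def2-SVP. The calculation finds a barrier that comes to 13.9 kcal/mol above the separated molecules, in electronic energy at ωB97M-V/def2-TZVP//B3LYP-D3(BJ)/def2-SVP in the gas phase. The blind forecast of 18.0 kcal/mol for the barrier in electronic energy above the separated molecules at ωB97M-V/def2-TZVP//B3LYP-D3(BJ)/def2-SVP in the gas phase turned out 4.1 kcal/mol too high.

Now ask where the count begins. The other zero gives a barrier that comes to 21.1 kcal/mol above the complex of the two partners, in electronic energy at ωB97M-V/def2-TZVP//B3LYP-D3(BJ)/def2-SVP in the gas phase. How far apart do the two zeros lie? Counted from the complex of the two partners the barrier in electronic energy at B3LYP-D3(BJ)/def2-SVP in the gas phase is 9.4 kcal/mol higher than counted from the separated molecules. Keep basis-set superposition in mind: with a double-zeta basis, partners that sit close use each other's basis functions, so the complex and the saddle point both come out a few kcal/mol too low relative to the separated molecules.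

Now keep the geometries and change the level. On the geometries optimised at B3LYP-D3(BJ)/def2-SVP, the saddle point's and those of the minima on both sides, the barrier in electronic energy above the separated molecules in the gas phase comes to 8.9 kcal/mol at B3LYP-D3(BJ)/def2-SVP, 13.6 kcal/mol at M06-2X/6-311+G(d,p), 7.3 kcal/mol at PBE0-D3(BJ)/def2-SVP, 11.6 kcal/mol at PBE0-D3(BJ)/def2-TZVP and 13.9 kcal/mol at ωB97M-V/def2-TZVP. What does each shift come to, one at a time? In electronic energy in the gas phase, the change from B3LYP-D3(BJ)/def2-SVP to M06-2X/6-311+G(d,p)//B3LYP-D3(BJ)/def2-SVP raises the barrier, counted from the separated molecules, by 4.7 kcal/mol. Then, in electronic energy in the gas phase, the change from B3LYP-D3(BJ)/def2-SVP to PBE0-D3(BJ)/def2-SVP//B3LYP-D3(BJ)/def2-SVP lowers the barrier, counted from the separated molecules, by 1.6 kcal/mol. Then, in electronic energy in the gas phase, the change from B3LYP-D3(BJ)/def2-SVP to PBE0-D3(BJ)/def2-TZVP//B3LYP-D3(BJ)/def2-SVP raises the barrier, counted from the separated molecules, by 2.7 kcal/mol.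

What does a surrounding continuum do? Going from the gas phase to a conductor-like polarizable continuum model of acetonitrile at B3LYP-D3(BJ)/def2-SVP, in electronic energy, raises the barrier, counted from the separated molecules, by 4.1 kcal/mol, and going from the gas phase to the SMD (solvation model based on density) continuum model of acetonitrile at B3LYP-D3(BJ)/def2-SVP, in electronic energy, raises the barrier, counted from the separated molecules, by 3.5 kcal/mol. Going from the gas phase to a conductor-like polarizable continuum model of toluene at B3LYP-D3(BJ)/def2-SVP, in electronic energy, raises the barrier, counted from the separated molecules, by 2.2 kcal/mol, and going from the gas phase to the SMD (solvation model based on density) continuum model of toluene at B3LYP-D3(BJ)/def2-SVP, in electronic energy, raises the barrier, counted from the separated molecules, by 2.2 kcal/mol.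

Where does the step lead? The path ends with a reaction energy of -39.2 kcal/mol between the minima at the two ends of the path, in electronic energy at ωB97M-V/def2-TZVP//B3LYP-D3(BJ)/def2-SVP in the gas phase. The step shows a reaction energy of -36.5 kcal/mol between the minima at the two ends of the path, in electronic energy at B3LYP-D3(BJ)/def2-SVP in the gas phase. The two sides show a reaction energy of -50.4 kcal/mol between the separate, relaxed molecules of the two sides, in electronic energy at ωB97M-V/def2-TZVP//B3LYP-D3(BJ)/def2-SVP in the gas phase. The blind forecast of -43.0 kcal/mol for the reaction energy in electronic energy between the separate, relaxed molecules of the two sides at ωB97M-V/def2-TZVP//B3LYP-D3(BJ)/def2-SVP in the gas phase turned out 7.4 kcal/mol too high.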